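What can be read off the drawing before any number is asked for? The reactant is `[H]/N=[C:9](/[CH:4]=[N:5]/N)[CH3:2]`. Its imine carbon, C9, bears the methyl carbon C2 and is bonded to C4. C4 carries one hydrogen and is doubly bonded to N5, and N5 bears an amino group. Both channels share this reactant, and in both of them C2-C9 breaks.

To which atom is the methyl group bonded in each product? Channel 1 is `[H]/N=[C:9](/[CH:4]=[N:5]/N)[CH3:2]>>[H]/N=[C:9]1/[N:5](N)[CH:4]1[CH3:2]`. Here C2-C4 forms and C9-N5 forms, giving a three-membered ring of C9, C4 and N5 with the imine nitrogen outside it, and C4-N5 drops to a single bond. Channel 2 is `[H]/N=[C:9](/[CH:4]=[N:5]/N)[CH3:2]>>N=[C:9]=[CH:4][N:5](N)[CH3:2]`. Here C2-N5 forms, C9-C4 rises to a double bond and C4-N5 drops to a single bond, and the product is an open chain. In each channel the reacting atoms form a ring of four atoms at the transition state.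

What would one make of this fork from the structures alone? The forecaster reasoned that the methyl group of channel 1 would shift only to the neighbouring carbon, in a compact arrangement. It reasoned that the amino group would lend electron density to the nitrogen taking on a new bond. For channel 2 the forecaster pictured a methyl group that would have to bridge two atoms with a carbon between them. The forecaster thought that the amino group would make the nitrogen less willing to accept the alkyl group. The forecaster expected that channel 1 would have the lower barrier, and it expected a gap between the two.

A sceptic asks for the saddle points themselves, and that needs a convention: by bond order is meant the Wiberg bond order in the IAO basis, by charge the IAO charge, at B3LYP-D3(BJ)/def2-SVP on the data set's geometries. How far have the bonds of channel 1 changed there? The calculation gives that on average the three forming and breaking bonds stand at 47% of their change in bond order at the transition state of channel 1. Among these bonds, C2-C4 is further along than C9-N5 at the transition state of channel 1, and at the transition state of channel 1, C9-N5 is less advanced than C2-C9. And channel 2? The calculation gives that on average the two forming and breaking bonds stand at 55% of their change in bond order at the transition state of channel 2, and at the transition state of channel 2, C2-C9 is further along than C2-N5. On how evenly the bonds change: the synchronicity at the transition state of channel 2, 0.78, is larger than that at the transition state of channel 1, 0.63. On the position of the saddle points: the transition state is central in both channels.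

How high does each saddle point stand? The convention for the energies has to be known: barriers are counted from the reactant as the data set optimised it on its own; unless something else is named they are given in electronic energy, in the gas phase, at B3LYP-D3/TZVP. The energies are the RGD1 data set's own, at B3LYP-D3/TZVP; the set assigned each saddle point to its reaction with a trained classifier and reports no path followed from any of them at a DFT level; bond orders and charges are ours, at B3LYP-D3(BJ)/def2-SVP on the data set's geometries. On the two barriers: the blind forecast that channel 1 would have the lower barrier does not hold: the barrier in electronic energy at B3LYP-D3/TZVP in the gas phase (above the reactant as the data set optimised it on its own) on channel 2, 92.2 kcal/mol, is lower than that on channel 1, 98.0 kcal/mol. On the gap: the blind forecast of 9.0 kcal/mol for the gap by which channel 1 would lie below the other, both barriers taken in electronic energy at B3LYP-D3/TZVP in the gas phase (above the reactant as the data set optimised it on its own), came out 14.8 kcal/mol too large. The calculation gives that the barrier in electronic energy at B3LYP-D3/TZVP in the gas phase (above the reactant as the data set optimised it on its own) of channel 2 lies 5.8 kcal/mol below that of channel 1, and channel 2 is favoured over channel 1, of the channels that the data set holds from this reactant.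

Do the product sides tell the channels apart? The calculation gives that the reaction energy in electronic energy at B3LYP-D3/TZVP in the gas phase (between the molecules of the two sides, each as the data set optimised it on its own) on channel 1, 33.2 kcal/mol, and that on channel 2, 33.3 kcal/mol, are about the same.

What is left to ask is where the charge sits on the reacting atoms at each saddle point. On the methyl carbon: the charge on C2 at the transition state of channel 2, -0.45 e, is more negative than that at the transition state of channel 1, -0.40 e. For the nitrogen the calculation gives a charge of -0.48 e on N5 at the transition state of channel 1 and a charge of -0.10 e on N5 at the transition state of channel 2. On the imine carbon: the charge on C9 at the transition state of channel 1, 0.31 e, is more positive than that at the transition state of channel 2, 0.14 e. Does the charge on C9 go along with the barrier here? In this pair the lower barrier in electronic energy at B3LYP-D3/TZVP in the gas phase goes with the less positive charge on C9 at the transition state.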